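Read the two drawn molecules before anything else. To name them, partner A is `[CH:4]#[N+:5][NH-:1]`, which bears N1, C4 and N5, and partner B is `[CH2:3]=[C:2](C)C1CC1`, which bears C2 and C3. In partner A the three reacting atoms stand in a row: C4 carries one hydrogen, N5 in the middle is drawn with a positive charge, and N1 carries one hydrogen and a negative charge. In partner B the double bond joins C2 and C3. C2 carries a methyl group and a cyclopropyl ring, while C3 is a plain methylene end with two hydrogens. The product `C[C@:2]1(C2CC2)[CH:4]=[N:5][NH:1][CH2:3]1` is a ring of five atoms. To get there, C4-C2 forms and N1-C3 forms, so C2 ends up with four carbon neighbours. The reacting atoms close a ring of five atoms at the transition state.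

What would one expect from the drawing alone? The forecaster pictured both new bonds being made in one transition state. It reasoned that the methyl and cyclopropyl groups on C2 would get in the way of C4. It also reasoned that the two alkyl groups should push electron density toward C3, and that pairing this end with N1 would be an electronic mismatch. The forecaster concluded that both effects should raise the barrier above what this reactive kind of partner would usually need. For the geometry, the forecaster expected C4-C2 to stay long and N1-C3 to be the shorter contact. It expected N1-C3 to be the further along of the two.

Now to the optimised saddle point, which shows 2.28 Å for C4-C2 and 2.40 Å for N1-C3 at the transition state. For the carbon-carbon contact, the forecast of 2.40 Å for C4-C2 came out 0.12 Å too long, which counts as a hit. The forecast of 2.25 Å for N1-C3 came out 0.15 Å too short, which counts as a hit. Even so, the guess that N1-C3 would be the shorter contact did not hold.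

How far has each bond come? A word on terms: by bond order is meant the Wiberg bond order in the IAO basis, by charge the IAO charge, at B3LYP-D3(BJ)/def2-SVP. Counted that way, the bond order of C4-C2 at the transition state, 0.26, and that of N1-C3, 0.24, are about the same. On the question of which bond has the edge, the blind forecast that N1-C3 would be further along than C4-C2 at the transition state stays open: the calculation does not settle it. As to where the saddle point lies between the two ends, the transition state is early.

What does it cost to bend each partner into this shape? Here the energies begin, and the level is ωB97M-V/def2-TZVP//B3LYP-D3(BJ)/def2-SVP in the gas phase and the energies are given in electronic energy with zero-point energy, unless something else is named; a barrier is counted from the separated molecules. In the calculation, the electronic distortion energy of partner B at B3LYP-D3(BJ)/def2-SVP in the gas phase, 5.8 kcal/mol, is smaller than that of partner A, 12.7 kcal/mol.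

That leaves the height of the climb, which comes out as a 12.2 kcal/mol barrier in electronic energy with zero-point energy above the separated molecules at ωB97M-V/def2-TZVP//B3LYP-D3(BJ)/def2-SVP in the gas phase. Against that number, the blind forecast of 12.5 kcal/mol for the barrier in electronic energy with zero-point energy above the separated molecules at ωB97M-V/def2-TZVP//B3LYP-D3(BJ)/def2-SVP in the gas phase came out 0.3 kcal/mol too high, which counts as a hit.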